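When the methyl group on one alkyne carbon is exchanged for a chloro group, which of the two new bonds answers to the exchange at the transition state?

The methyl member is drawn as `C/[N+:6]([CH2-:2])=[CH:5]\c1ccccc1.C[C:7]#[CH:9]>>C[N:6]1[CH2:2][CH:9]=[C:7](C)[C@@H:5]1c1ccccc1`. In `[CH2-:2]/[N+:6](C)=[CH:5]/c1ccccc1`, N6 carries a methyl group and the formal positive charge. It is bonded to C2, a methylene end with the formal negative charge, and double-bonded to C5, which bears the phenyl ring. The second molecule, `[CH:9]#[C:7]C`, brings C7 and C9. Two bonds form, C5-C7 and C2-C9, and a ring of five atoms closes, made up of N6, C2, C9, C7 and C5. C5-N6 drops to a single bond, and C7-C9 is drawn triple on the left and double on the right.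

The chloro member is the same reaction with `[CH:9]#[C:7]Cl` as the second molecule. The one change is the group on C7, and C7 is itself a reacting atom, one that gains a bond to C5. Its neighbour C9 carries a hydrogen and gains the bond to C2.

How high is the barrier in each member? Does the exchange touch only the bond made at C7, or does it reach the bond made at C9, one atom further off?

Energies are given in electronic energy at ωB97M-V/def2-TZVP//B3LYP-D3(BJ)/def2-SVP in the gas phase and a barrier is counted from the separated molecules, unless something else is named. In the calculation, from the chloro member to the methyl member the barrier in electronic energy above the separated molecules at ωB97M-V/def2-TZVP//B3LYP-D3(BJ)/def2-SVP in the gas phase goes up by 2.1 kcal/mol, from -1.4 kcal/mol to 0.7 kcal/mol.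

Now the two transition states, where the reacting atoms form a ring of five atoms in each member. The bond orders are of Wiberg's kind, in the IAO basis, at B3LYP-D3(BJ)/def2-SVP. The carbon that carries the group is C7, and its new bond is C5-C7. How does that bond compare across the pair? The two members are about the same in the C5-C7 distance and the share of its change in bond order that C5-C7 has made, all at the transition state.

The next bond to examine is C2-C9, made at the neighbour of C7. How long is it in each member, and how far has it come? C2-C9 at the transition state of the chloro member, 2.56 Å, is longer than that bond at the transition state of the methyl member, 2.38 Å. In terms of bond order, the share of its change in bond order that C2-C9 has made at the transition state of the methyl member, 23%, is larger than that at the transition state of the chloro member, 16%.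

Within the chloro member, C5-C7 at the transition state of the chloro member, 2.58 Å, and C2-C9, 2.56 Å, are about the same, and C2-C9 and C5-C7 are about equally far along at the transition state of the chloro member. Within the methyl member, C2-C9 at the transition state of the methyl member, 2.38 Å, is shorter than C5-C7, 2.56 Å. Seen along the whole path, the transition state is early in both members.

Where does each member end? The reaction energy in electronic energy between the separate, relaxed molecules of the two sides at ωB97M-V/def2-TZVP//B3LYP-D3(BJ)/def2-SVP in the gas phase for the methyl member, -88.6 kcal/mol, is higher than that for the chloro member, -96.9 kcal/mol. For a second reading of the pair, the barrier in electronic energy above the separated molecules at B3LYP-D3(BJ)/def2-SVP in the gas phase for the chloro member, -3.2 kcal/mol, is lower than that for the methyl member, -1.5 kcal/mol.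

And the C2-C9 distance at the transition state, set beside the barrier?

In this pair the lower barrier in electronic energy above the separated molecules at ωB97M-V/def2-TZVP//B3LYP-D3(BJ)/def2-SVP in the gas phase goes with the longer C2-C9 distance at the transition state.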